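I read the drawing before anything else: `C[N:5]=[N+:7]=[N-:8].C/[CH:3]=[CH:2]/[N+](=O)[O-]>>C[N:5]1[N:7]=[N:8][C@@H:3](C)[C@@H:2]1[N+](=O)[O-]`. C2 bears the nitro group. C3, its neighbour, bears a methyl group. N5 bears the other methyl group, and N8 is the bare end of the nitrogen chain. N5-C2 forms. N8-C3 forms. C2-C3 drops to a single bond, and so does N5-N7. The product ring holds five atoms: N5, N7, N8, C3 and C2. I commit to that picture.

The step drawn here, read from left to right, is a 1,3-dipolar cycloaddition of an azide to an alkene.

Before any number, I go through the forecaster's line of thought. The forecaster reasoned that the nitro group would make the alkene poor in electrons. It reasoned that the filled orbital of the azide should therefore meet the empty orbital of the alkene. The forecaster expected that empty orbital to be largest on C3. The forecaster mistook N8 for the most nucleophilic end, which in an azide is the substituted nitrogen, here N5. On that mistaken premise, pairing N8 with C3 should be the electronically preferred choice, so the barrier should be on the low side for an azide addition. The methyl group on C3 should give a part of that gain back. For the overall energy, the forecaster reasoned that the step would trade two double-bond links for two new single bonds. The azide would lose its dipole stabilisation. The alkene would lose its conjugation with the nitro group. The forecaster concluded that the ring would still lie well below the two reactants.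

Now I need the height of the climb. The level is ωB97M-V/def2-TZVP//B3LYP-D3(BJ)/def2-SVP in the gas phase, the energies are given in electronic energy and a barrier is counted from the separated molecules, unless something else is named. The calculation gives a barrier of 17.3 kcal/mol at ωB97M-V/def2-TZVP//B3LYP-D3(BJ)/def2-SVP in the gas phase, in electronic energy, above the separated molecules. The blind forecast of 18.0 kcal/mol for the barrier in electronic energy above the separated molecules at ωB97M-V/def2-TZVP//B3LYP-D3(BJ)/def2-SVP in the gas phase lies 0.7 kcal/mol over the calculated value and counts as a hit.

I move the zero to the complex of the two partners. That zero carries a barrier of 23.3 kcal/mol at ωB97M-V/def2-TZVP//B3LYP-D3(BJ)/def2-SVP in the gas phase, in electronic energy, above the complex of the two partners. I look at the same two zeros once more, now at the level of the geometry. Counted from the complex of the two partners the barrier in electronic energy at B3LYP-D3(BJ)/def2-SVP in the gas phase is 8.7 kcal/mol higher than counted from the separated molecules. One caution: in a basis of this size each partner borrows the other's basis functions once the two are close, which lowers the complex and the transition state by a few kcal/mol against the separated molecules (basis-set superposition).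

Next I keep the structures and change only the method. With the saddle point and the minima on both sides kept as optimised at B3LYP-D3(BJ)/def2-SVP, the barrier in electronic energy above the separated molecules in the gas phase comes to 11.6 kcal/mol at B3LYP-D3(BJ)/def2-SVP, 10.8 kcal/mol at B3LYP-D3(BJ)/6-31G(d), 19.0 kcal/mol at M06-2X/def2-TZVP and 17.3 kcal/mol at ωB97M-V/def2-TZVP. I take the shifts one at a time. Set against B3LYP-D3(BJ)/def2-SVP, B3LYP-D3(BJ)/6-31G(d)//B3LYP-D3(BJ)/def2-SVP moves the barrier, counted from the separated molecules, by 0.8 kcal/mol: the two values count as about the same; both barriers are in electronic energy in the gas phase. Set against B3LYP-D3(BJ)/def2-SVP, M06-2X/def2-TZVP//B3LYP-D3(BJ)/def2-SVP raises the barrier, counted from the separated molecules, by 7.4 kcal/mol; both barriers are in electronic energy in the gas phase.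

Last comes the question of where the step leads. The path ends with a -27.0 kcal/mol reaction energy at ωB97M-V/def2-TZVP//B3LYP-D3(BJ)/def2-SVP in the gas phase, in electronic energy, between the minima at the two ends of the path. The step has a -20.8 kcal/mol reaction energy at B3LYP-D3(BJ)/def2-SVP in the gas phase, in electronic energy, between the minima at the two ends of the path. The two sides show a -33.0 kcal/mol reaction energy at ωB97M-V/def2-TZVP//B3LYP-D3(BJ)/def2-SVP in the gas phase, in electronic energy, between the separate, relaxed molecules of the two sides. The blind forecast of -32.0 kcal/mol for the reaction energy in electronic energy between the separate, relaxed molecules of the two sides at ωB97M-V/def2-TZVP//B3LYP-D3(BJ)/def2-SVP in the gas phase lies 1.0 kcal/mol over the calculated value and counts as a hit.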